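The question is which bonds change in the step below, at which named atoms, and how this step stands within its class.

In `Fc1cccc(C[S@H+:4][SiH2-:2])c1`, S4 carries three partners: H4, Si2 and a methylene carbon, which links S4 to a benzene ring with a fluorine meta to that methylene. Si2 carries S4 and two hydrogens. The product is `Fc1cccc(C[S:4][SiH3:2])c1`. The step drawn here, read from left to right, is a shift of a hydrogen from sulfur to silicon in the Lewis adduct of a silylene with a single thiol molecule, the second half of the insertion into the S-H bond, computed in the gas phase.

The left side is a single molecule with two formal charges, positive on S4 and negative on Si2, and S4 is drawn there with a defined configuration. The right side is also a single molecule, built from the same atoms, so the two sides are isomers. It is neutral and carries a formal charge on none of its atoms. Its sulfur, S4, has two partners, the methylene carbon and Si2, and is drawn with no configuration. Its silicon, Si2, has four partners, S4 and three hydrogens, one of which is H4. The new bond on the product side is Si2-H4. The bond that is gone is S4-H4.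

The two levels differ in how the energy is computed, not in the structures: the geometries are those of B3LYP-D3(BJ)/def2-SVP; each reaction energy is taken between the reactant and the product, each at its lowest located minimum; the comparison is of electronic energies in the gas phase. This step's reaction energy is -44.1 kcal/mol at B3LYP-D3(BJ)/def2-SVP and -46.0 kcal/mol at ωB97M-V/def2-TZVP: a shift of -1.9 kcal/mol. Within the class, over 141 counted steps, the median shift is -1.7 kcal/mol and eight of ten fall between -2.5 kcal/mol and -0.9 kcal/mol; among those counted, this step lies inside that span. On a further step of the class, take 1.7 kcal/mol off its reaction energy at B3LYP-D3(BJ)/def2-SVP to estimate the one at ωB97M-V/def2-TZVP, give or take 0.8 kcal/mol, as far as that span reaches from the median; what the margin covers is the shift's spread among the counted steps, not the error of either level. Applied to this step, the rule turns -44.1 kcal/mol into -45.8 kcal/mol (less 1.7 kcal/mol), where ωB97M-V/def2-TZVP gives -46.0 kcal/mol, 0.2 kcal/mol away, inside the margin; without the median shift the two values lie 1.9 kcal/mol apart.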